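`C[C:9](/[CH:3]=[C:5](/C1CC1)[CH:4]=[CH2:7])=[C:1]=O`

The bond to make is C1-C7, and the drawn reaction has none to break outright: `C[C:9](/[CH:3]=[C:5](/C1CC1)[CH:4]=[CH2:7])=[C:1]=O>>C[C:9]1=[CH:3][C:5](C2CC2)=[CH:4][CH2:7][C:1]1=O`. C1 is the ketene carbon, still carrying its oxygen, and C7 is the methylene end of the chain, so a ring closes. Walking along the chain between them, C1-C9, C3-C5 and C4-C7 each drop to a single bond, while C9-C3 and C5-C4 each rise to a double bond. The cyclopropyl group stays on C5 and the methyl group stays on C9.

The step drawn here, read from left to right, is a six-electron ring closure of a dienylketene to a cyclohexa-2,4-dienone.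

Questions for this one saddle point: how high is it, does its number move from one kind of energy to the next, and from which point is it counted?

Convention for these notes: energies are given in electronic energy at ωB97M-V/def2-TZVP//B3LYP-D3(BJ)/def2-SVP in the gas phase, unless something else is named, and a barrier is counted from the reactant at its lowest located minimum.

Start with the bare electronic energy: the closure has a 13.5 kcal/mol barrier above the reactant at its lowest located minimum, in electronic energy at ωB97M-V/def2-TZVP//B3LYP-D3(BJ)/def2-SVP in the gas phase.

Zero-point energy is the vibrational energy that a molecule keeps even at absolute zero. With that term in, the closure has a 12.9 kcal/mol barrier above the reactant at its lowest located minimum, in electronic energy with zero-point energy at ωB97M-V/def2-TZVP//B3LYP-D3(BJ)/def2-SVP in the gas phase.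

Enthalpy is the next kind, and the calculation has a 12.3 kcal/mol barrier above the reactant at its lowest located minimum, in enthalpy at ωB97M-V/def2-TZVP//B3LYP-D3(BJ)/def2-SVP in the gas phase.

Free energy comes after that, where the saddle point stands at a 13.8 kcal/mol barrier above the reactant at its lowest located minimum, in free energy (harmonic, 1 atm) at ωB97M-V/def2-TZVP//B3LYP-D3(BJ)/def2-SVP in the gas phase.

Switching the standard state gives a 13.8 kcal/mol barrier above the reactant at its lowest located minimum, in free energy (harmonic, 1 M) at ωB97M-V/def2-TZVP//B3LYP-D3(BJ)/def2-SVP in the gas phase.

Now the treatment of the low modes, which brings a 13.6 kcal/mol barrier above the reactant at its lowest located minimum, in free energy (low modes after Grimme, 1 atm) at ωB97M-V/def2-TZVP//B3LYP-D3(BJ)/def2-SVP in the gas phase.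

Both choices at once leave the closure with a 13.6 kcal/mol barrier above the reactant at its lowest located minimum, in free energy (low modes after Grimme, 1 M) at ωB97M-V/def2-TZVP//B3LYP-D3(BJ)/def2-SVP in the gas phase.

Now the zero. Every barrier so far stands on the reactant at its lowest located minimum. The minimum at the reactant end of the path is a second starting point. Counted from there, the same saddle point carries a 10.5 kcal/mol barrier above the minimum at the reactant end of the path, in electronic energy at ωB97M-V/def2-TZVP//B3LYP-D3(BJ)/def2-SVP in the gas phase.

Last, where the step leads.

The closure has a -34.7 kcal/mol reaction energy between the minima at the two ends of the path, in electronic energy at B3LYP-D3(BJ)/def2-SVP in the gas phase.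

The step has a -34.8 kcal/mol reaction energy between the minima at the two ends of the path, in electronic energy at ωB97M-V/def2-TZVP//B3LYP-D3(BJ)/def2-SVP in the gas phase.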